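Let us start with the reaction as drawn: `C[C:7]1(O)[NH:4][C:6](=O)N[NH:3]1>>[H]/[N:4]=[C:7](/C)O.O=[C:6]1N[NH:3]1`. What sits on the reacting atoms? C7 bears a methyl group and a hydroxyl group, C6 bears a carbonyl oxygen, and N3 and N4 each bear one hydrogen. The class of this step gathers steps that start from one molecule, drawn from a public data set and recomputed at one level, in each of which, as here, a carbon-nitrogen bond forms, two carbon-nitrogen bonds break and a carbon-nitrogen single bond becomes a double bond. The sorting looks at the changing bonds and at which of them share an atom, at nothing beyond in the molecule; the members hold up to 10 non-hydrogen atoms. Now look at the reactant, `C[C:7]1(O)[NH:3]N[C:6](=O)[NH:4]1`, as a whole. You have one ring of five atoms: C7 is bonded to both N3 and N4, C6 is bonded to N4 and to a third nitrogen, and that third nitrogen closes the ring to N3. How many molecules come out of it? Two: `[H]/[N:4]=[C:7](/C)O` and `O=[C:6]1N[NH:3]1`. Which bonds must change to get there? Take C6 to begin with: N4-C6 breaks, and N3-C6 forms in the same step. At C7, the bond C7-N3 breaks, and C7-N4 rises to a double bond. At the saddle point the reacting atoms form a ring of four atoms. What is new in the products? The open-chain product has its carbon-nitrogen double bond, and N4 now bears just C7 and its hydrogen. The cyclic product has a new ring of three atoms, made up of C6, N3 and the third nitrogen. B3LYP-D3(BJ)/def2-SVP for energies, geometries and harmonic frequencies alike, an ideal gas at 298.15 K and 1 atm; in this class one molecule passes through the saddle point, and barriers count from the minimum at the reactant end of the path. A Gibbs free energy of activation adds to the electronic barrier the changes in zero-point energy, thermal enthalpy and, times minus the temperature, entropy. In free energy the barrier of this step reads 82.0 kcal/mol, in electronic energy 85.4 kcal/mol: they differ by the correction, -3.4 kcal/mol. One molecule keeps its translation and nearly all its rotation: the entropy term alone comes to -0.4 kcal/mol. 156 steps of the class are counted: their median correction is -1.9 kcal/mol, and four of five run from -3.6 kcal/mol to -0.6 kcal/mol; this step's correction lies inside that range. The rule to carry over: electronic barrier less 1.9 kcal/mol gives the barrier in free energy, within 1.7 kcal/mol for at least four in five counted steps. 85.4 kcal/mol less 1.9 kcal/mol leaves 83.5 kcal/mol; computed: 82.0 kcal/mol; the gap, 1.5 kcal/mol, lies inside the margin.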